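The acetoxymethyl member is drawn as `c1ccc([C:5]#[N+:1][S-:4])cc1.CC(=O)OCC[C:8]#[CH:7]>>CC(=O)OCC[c:8]1[s:4][n:1][c:5](-c2ccccc2)[cH:7]1`, and the methoxycarbonyloxy member as `c1ccc([C:5]#[N+:1][S-:4])cc1.COC(=O)OC[C:8]#[CH:7]>>COC(=O)OC[c:8]1[s:4][n:1][c:5](-c2ccccc2)[cH:7]1`. Read from left to right, both reactions drawn here are of one class: each is a 1,3-dipolar cycloaddition of a nitrile sulfide to an alkyne. Common to both members is the nitrile sulfide: a phenyl ring stands on C5, C5 is triply bonded to N1, and N1 is bonded to S4, with the formal positive charge on N1 and the formal negative charge on S4. The other partner in each member is a terminal alkyne, with hydrogen on C7 and a side chain on C8. In both reactions two bonds form, C5-C7 and S4-C8, and no bond is drawn as breaking; C5-N1 and C7-C8, triple bonds in the reactants, are ring bonds in the product. In both alkynes the side-chain atom bonded to C8 is a methylene carbon. The one group that is changed stands on this methylene: in the acetoxymethyl member it is an acetoxymethyl group, a second methylene carrying an oxygen with an acetyl group on it; in the methoxycarbonyloxy member it is a methoxycarbonyloxy group, an oxygen bonded to a carbonyl carbon that bears a methoxy group. The changed group sits further off from the reacting atoms, with that methylene between it and C8. Each product is a five-membered ring of S4, N1, C5, C7 and C8, with the phenyl ring on C5, hydrogen on C7 and the side chain on C8. A gap is called only where it is larger than 1.0 kcal/mol; the numbers compared are electronic energies in the gas phase; each structure is the one optimised at B3LYP-D3(BJ)/def2-SVP, whatever the level of its energy; either member's barrier starts from the separated molecules. At B3LYP-D3(BJ)/def2-SVP the barrier is 5.4 kcal/mol for the acetoxymethyl member and 4.8 kcal/mol for the methoxycarbonyloxy member: 0.6 kcal/mol apart, and so too close to call. At B3LYP-D3(BJ)/def2-TZVP, the acetoxymethyl member has a barrier of 9.9 kcal/mol and the methoxycarbonyloxy member one of 7.1 kcal/mol: the two lie 2.8 kcal/mol apart, and the methoxycarbonyloxy member has the lower barrier. The barriers move by +4.5 kcal/mol for the acetoxymethyl member and by +2.3 kcal/mol for the methoxycarbonyloxy member between B3LYP-D3(BJ)/def2-SVP and B3LYP-D3(BJ)/def2-TZVP; the gap between the two, counted as the methoxycarbonyloxy member's barrier less the acetoxymethyl member's, changes from -0.6 kcal/mol to -2.8 kcal/mol, by 2.2 kcal/mol. Over 383 counted pairs, made of 291 reactions of this class, a gap moves by 0.2 kcal/mol in the median where a barrier moves by 2.2 kcal/mol (sizes alone), and by 0.6 kcal/mol or less in eight pairs of ten; taken over the 134 pairs whose gap is called at B3LYP-D3(BJ)/def2-SVP: the same order at B3LYP-D3(BJ)/def2-TZVP in 106, the other order in 1, too close to call in 27; this pair is one of those counted. Turning to a further pair of the class, the estimate of the gap at B3LYP-D3(BJ)/def2-TZVP is the gap at B3LYP-D3(BJ)/def2-SVP, to within 0.6 kcal/mol in eight cases of ten; a barrier by itself moves by 2.2 kcal/mol in the median, at least twice as far as a gap (0.2 kcal/mol); what is counted is what the change of level does to a pair's gap, not the error of either level. Here the gap moves by 2.2 kcal/mol, which is beyond the allowance of 0.6 kcal/mol; too close to call at B3LYP-D3(BJ)/def2-SVP, the pair's order is called at B3LYP-D3(BJ)/def2-TZVP: the methoxycarbonyloxy member has the lower barrier.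

How often such an estimate holds was counted on some computed cases of the class; for further cases it may hold less often.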